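Let us read this step off the drawn structures. The first molecule is `COC(=O)[C:2](C#N)=[N+:3]=[N-:1]`. Its carbon C2 carries a methyl ester group and a cyano group, and it is joined to N3, which bears a formal positive charge; the terminal N1 bears the negative one. The second molecule is `CO[C:8]#[C:4]C`, an alkyne. Which groups sit on its two triple-bonded carbons? A methoxy group on C8 and a methyl group on C4.

Now look at the product, `COC(=O)[C@:2]1(C#N)[N:3]=[N:1][C:8](OC)=[C:4]1C`. Which bonds are new? C2-C4 forms and N1-C8 forms, so a five-membered ring closes. In that ring C2 still holds both its ester and its cyano group and has become a stereocentre. C2-N3 drops to a single bond, and the triple bond C4-C8 is drawn as a double bond in the product. At the saddle point the reacting atoms form a ring of five atoms, and the ester carbonyl group is s-trans to the reacting C2-N3 double bond.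

The saddle point and the minima on both sides of it were optimised at B3LYP-D3(BJ)/def2-SVP in the gas phase. All other levels are single points on those geometries. So you have two questions to carry along. How high is the barrier at the geometry's own level and at each of the others? And by how much does each of the other levels differ from the geometry's own?

Before any energy, one convention for you to note: what follows is electronic energy at B3LYP-D3(BJ)/def2-SVP in the gas phase wherever nothing else is named, with each barrier counted from the complex of the two partners.

For the climb from the complex to the saddle point, the optimisation level yields a barrier of 25.9 kcal/mol in electronic energy above the complex of the two partners at B3LYP-D3(BJ)/def2-SVP in the gas phase. Take the other levels one name after another. The single points next yield a barrier of 29.3 kcal/mol in electronic energy above the complex of the two partners at M06-2X/6-31G(d)//B3LYP-D3(BJ)/def2-SVP in the gas phase. Then, on the same structures, you find a barrier of 30.2 kcal/mol in electronic energy above the complex of the two partners at M06-2X/6-311+G(d,p)//B3LYP-D3(BJ)/def2-SVP in the gas phase. The remaining level returns a barrier of 31.2 kcal/mol in electronic energy above the complex of the two partners at ωB97X-D/def2-TZVP//B3LYP-D3(BJ)/def2-SVP in the gas phase.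

What about the energy of the reaction itself? At the geometry's own level the calculation gives a -41.4 kcal/mol reaction energy in electronic energy between the minima at the two ends of the path at B3LYP-D3(BJ)/def2-SVP in the gas phase. In the same order as above come a -46.8 kcal/mol reaction energy in electronic energy between the minima at the two ends of the path at M06-2X/6-31G(d)//B3LYP-D3(BJ)/def2-SVP in the gas phase and a -42.7 kcal/mol reaction energy in electronic energy between the minima at the two ends of the path at M06-2X/6-311+G(d,p)//B3LYP-D3(BJ)/def2-SVP in the gas phase. The list closes with a -44.6 kcal/mol reaction energy in electronic energy between the minima at the two ends of the path at ωB97X-D/def2-TZVP//B3LYP-D3(BJ)/def2-SVP in the gas phase.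

Now the shifts of the barrier, level by level. Set against B3LYP-D3(BJ)/def2-SVP, M06-2X/6-31G(d)//B3LYP-D3(BJ)/def2-SVP raises the barrier, counted from the complex of the two partners, by 3.4 kcal/mol, both in electronic energy in the gas phase. Set against B3LYP-D3(BJ)/def2-SVP, M06-2X/6-311+G(d,p)//B3LYP-D3(BJ)/def2-SVP raises the barrier, counted from the complex of the two partners, by 4.3 kcal/mol, both in electronic energy in the gas phase. Set against B3LYP-D3(BJ)/def2-SVP, ωB97X-D/def2-TZVP//B3LYP-D3(BJ)/def2-SVP raises the barrier, counted from the complex of the two partners, by 5.3 kcal/mol, both in electronic energy in the gas phase.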